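`Fc1ccc([C:3](=[CH2:4])[N-:2][N+:8]#[C:7]c2ccccc2)cc1>>Fc1ccc([C:3]2=[N:2][N:8]=[C:7](c3ccccc3)[CH2:4]2)cc1`

`FC(F)[C:3](=[CH2:4])[N-:2][N+:8]#[C:7]c1ccccc1>>FC(F)[C:3]1=[N:2][N:8]=[C:7](c2ccccc2)[CH2:4]1`

As drawn, from left to right, either reaction is a 1,5-electrocyclisation of an N-vinyl nitrile imine.

The 4-fluorophenyl member and the difluoromethyl member share one open chain of atoms, running C7, N8, N2, C3, C4. A phenyl ring sits on C7, C7-N8 is drawn as a triple bond, N8 bears a formal positive charge and N2 a formal negative charge, and C3 is doubly bonded to the terminal methylene carbon C4. Closing the chain joins its two ends: C7-C4 forms, and no bond breaks as drawn. In the same step N2-C3 rises to a double bond, C3-C4 drops to a single bond, and C7-N8 is drawn triple on the left and double on the right. The bond between the two nitrogen atoms is drawn single on both sides, and both formal charges are absent from the drawn product. The one group that is changed sits on C3: the 4-fluorophenyl member carries a benzene ring with fluorine at the position opposite its point of attachment, and the difluoromethyl member carries a carbon bearing two fluorine atoms and one hydrogen. C3 forms no new bond itself; it stands next to C4, one end of the new bond. Each product is neutral and holds a five-membered ring of three carbon atoms and two adjacent nitrogen atoms. In that ring the methylene carbon C4 lies between C3 and C7, with the phenyl ring on C7 and the changed group on C3.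

Both members' barriers are counted from the reactant at its lowest located minimum; every barrier below is an electronic energy in the gas phase; the energies at both levels rest on the geometries optimised at B3LYP-D3(BJ)/def2-SVP; which barrier is the lower is said only for gaps over 1.0 kcal/mol. For the 4-fluorophenyl member the barrier at M06-2X/def2-TZVP is 17.5 kcal/mol, for the difluoromethyl member it is 18.9 kcal/mol, a gap of 1.4 kcal/mol with the 4-fluorophenyl member as the lower. The 4-fluorophenyl member's barrier stands at 12.6 kcal/mol and the difluoromethyl member's at 13.9 kcal/mol at ωB97M-V/def2-TZVP, a gap of 1.3 kcal/mol with the 4-fluorophenyl member as the lower. The barriers move by -4.9 kcal/mol for the 4-fluorophenyl member and by -5.0 kcal/mol for the difluoromethyl member between M06-2X/def2-TZVP and ωB97M-V/def2-TZVP: the gap (the difluoromethyl member's barrier less the 4-fluorophenyl member's) goes from +1.4 kcal/mol to +1.3 kcal/mol and so moves by 0.1 kcal/mol. For the 86 pairs counted in this class, which 59 reactions make up, a gap moves by 0.1 kcal/mol in the median where a barrier moves by 4.9 kcal/mol (sizes alone), and by 0.3 kcal/mol or less in eight pairs of ten; among the 25 pairs with a called gap at M06-2X/def2-TZVP the order is the same at ωB97M-V/def2-TZVP for 18, the other way round for none and too close to call for 7; this pair is one of those counted. With a further pair of the class in view, take the gap at M06-2X/def2-TZVP as the estimate of the gap at ωB97M-V/def2-TZVP, usually to within 0.3 kcal/mol; a single barrier is another matter: its median move, 4.9 kcal/mol, is at least twice the gap's, 0.1 kcal/mol; the 0.3 kcal/mol comes from the spread of the gaps' moves and says nothing of the error of either level. Here the gap moves by 0.1 kcal/mol, which is within the allowance of 0.3 kcal/mol; the 4-fluorophenyl member has the lower barrier at M06-2X/def2-TZVP and at ωB97M-V/def2-TZVP alike: the order holds.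

How often such an estimate holds was counted on some computed cases of the class; for further cases it may hold less often.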